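Here is the step as drawn: `C[S@@:2]([CH2:8][C:5](Cl)=[CH2:6])=[N:1]C(=O)c1ccco1>>C[S:2][N:1](C(=O)c1ccco1)[CH2:6][C:5](Cl)=[CH2:8]`. I read the left side. S2 carries a methyl group, the methylene carbon C8 and a double bond to N1. N1 carries a carbonyl group, and a furan ring sits on that carbonyl carbon. C8 is joined to C5. C5 bears the chlorine and a double bond to the terminal methylene carbon C6.

As drawn, from left to right, this step is a [2,3] rearrangement of an allyl sulfilimine to an N-allyl sulfenamide.

Now the right side. N1 holds S2, the carbonyl group and C6. The methyl group stays on S2, and the chlorine stays on C5. So C6-N1 forms and C8-S2 breaks. C6-C5 and N1-S2 drop to single bonds, and C5-C8 rises to a double bond.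

That gives me my questions. How high is the saddle point between these two ends? From which zero do I count it? What happens to the number when I change the level on the same geometries? What does a continuum solvent do to it? Where does the step end?

I need a convention for the energies. The setting, unless another is named: electronic energy, ωB97M-V/def2-TZVP//B3LYP-D3(BJ)/def2-SVP, the gas phase, with a barrier measured from the reactant at its lowest located minimum.

The calculation gives this step a 24.0 kcal/mol barrier above the reactant at its lowest located minimum, in electronic energy at ωB97M-V/def2-TZVP//B3LYP-D3(BJ)/def2-SVP in the gas phase.

Now the zero. The minimum at the reactant end of the path is a starting point of its own. I move my count there. The step then carries a 21.4 kcal/mol barrier above the minimum at the reactant end of the path, in electronic energy at ωB97M-V/def2-TZVP//B3LYP-D3(BJ)/def2-SVP in the gas phase.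

Now I keep the geometries and change the level. The barrier in electronic energy above the reactant at its lowest located minimum in the gas phase, always with the saddle point and the minima on both sides as optimised at B3LYP-D3(BJ)/def2-SVP, comes to 14.2 kcal/mol at B3LYP-D3(BJ)/def2-SVP, 14.3 kcal/mol at B3LYP-D3(BJ)/6-31G(d), 21.4 kcal/mol at PBE0-D3(BJ)/def2-TZVP, 20.2 kcal/mol at ωB97X-D/def2-SVP and 24.0 kcal/mol at ωB97M-V/def2-TZVP.

I set these against the level of the geometries, one at a time. With B3LYP-D3(BJ)/def2-SVP as the reference, B3LYP-D3(BJ)/6-31G(d)//B3LYP-D3(BJ)/def2-SVP moves the barrier, counted from the reactant at its lowest located minimum, by no more than 0.1 kcal/mol, in electronic energy in the gas phase: the two values count as about the same. What about the next one? With B3LYP-D3(BJ)/def2-SVP as the reference, PBE0-D3(BJ)/def2-TZVP//B3LYP-D3(BJ)/def2-SVP gives a barrier, counted from the reactant at its lowest located minimum, that is 7.2 kcal/mol higher, in electronic energy in the gas phase. And the one after that? With B3LYP-D3(BJ)/def2-SVP as the reference, ωB97X-D/def2-SVP//B3LYP-D3(BJ)/def2-SVP gives a barrier, counted from the reactant at its lowest located minimum, that is 6.0 kcal/mol higher, in electronic energy in the gas phase.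

Last comes the medium. I begin with one solvent under two continuum models. The barrier, counted from the reactant at its lowest located minimum, falls by 1.2 kcal/mol on the way from the gas phase into a conductor-like polarizable continuum model of acetonitrile, at B3LYP-D3(BJ)/def2-SVP, in electronic energy. I turn to its second model. The barrier, counted from the reactant at its lowest located minimum, falls by 1.6 kcal/mol on the way from the gas phase into the SMD (solvation model based on density) continuum model of acetonitrile, at B3LYP-D3(BJ)/def2-SVP, in electronic energy.

The other solvent gets the same treatment. The barrier, counted from the reactant at its lowest located minimum, moves by 0.5 kcal/mol on the way from the gas phase into a conductor-like polarizable continuum model of toluene, at B3LYP-D3(BJ)/def2-SVP, in electronic energy: the two values count as about the same. Again I turn to the second model. The barrier, counted from the reactant at its lowest located minimum, moves by 0.9 kcal/mol on the way from the gas phase into the SMD (solvation model based on density) continuum model of toluene, at B3LYP-D3(BJ)/def2-SVP, in electronic energy: the two values count as about the same.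

One question remains: where does the step lead?

This step has a reaction energy that comes to -17.5 kcal/mol between the minima at the two ends of the path, in electronic energy at ωB97M-V/def2-TZVP//B3LYP-D3(BJ)/def2-SVP in the gas phase.

It also has a reaction energy that comes to -27.4 kcal/mol between the minima at the two ends of the path, in electronic energy at B3LYP-D3(BJ)/def2-SVP in the gas phase.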